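What does the step `Cl[C:1]#[N+:7][O-:2].CCO[C:3]1=[CH:6]C(=O)CCC1>>CCO[C@:3]12CCCC(=O)[C@H:6]1[C:1](Cl)=[N:7][O:2]2` make of its two molecules, atom by atom?

On the left, `Cl[C:1]#[N+:7][O-:2]` carries a chlorine atom on C1, the carbon of its carbon-nitrogen triple bond, and is drawn with a positive formal charge on N7 and a negative one on the terminal atom O2. The second molecule, `CCO[C:3]1=[CH:6]C(=O)CCC1`, is a six-membered cyclic ketone with an ethoxy group on C3, one end of the ring's double bond; C6, the other end, stands next to the ketone's carbonyl carbon.

As drawn, from left to right, this step is a 1,3-dipolar cycloaddition of a nitrile oxide to an alkene.

The right side is one molecule, `CCO[C@:3]12CCCC(=O)[C@H:6]1[C:1](Cl)=[N:7][O:2]2`. In it, C1-C6 is a new carbon-carbon bond and O2-C3 a new carbon-oxygen bond. C6-C3 drops to a single bond, and C1-N7, a triple bond on the left, is drawn as a double bond on the right. The product is drawn with no formal charge on N7 or O2. The new bonds close a five-membered ring of C1, N7, O2, C3 and C6, fused to the six-membered ring along C6-C3. C3 now carries two oxygen atoms, O2 and that of the ethoxy group. C3 and C6 are drawn as stereocentres in the product.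

The level is B3LYP-D3(BJ)/def2-SVP in the gas phase, for geometries and harmonic frequencies too; each reaction energy is the difference between the separate, relaxed molecules of the two sides: what the product side has, less what the reactant side has; in this class two molecules become one. A correction of +2.9 kcal/mol leads from this step's reaction energy of -45.8 kcal/mol in electronic energy to -42.9 kcal/mol with zero-point energy. Zero-point energy is what vibrations hold even at absolute zero; where two molecules join, part of their translation and rotation turns into new vibrations, which add to the product side's zero-point energy. For the 22,029 computed steps of whatever class in which two molecules become one, the largest with 28 non-hydrogen atoms, around a median of +4.5 kcal/mol, four in five of the corrections lie from +3.4 kcal/mol to +5.6 kcal/mol; for a similar step of a class not counted here: add 4.5 kcal/mol to its electronic reaction energy; margin 1.1 kcal/mol. That count is mostly of cycloadditions, though, and a whole class of any kind can lie outside its margin. Set apart as this class, 1,539 counted steps show a median correction of +3.8 kcal/mol, with +3.0 kcal/mol to +4.6 kcal/mol for four in five; the step told here stands under that range. With the class known, add 3.8 kcal/mol to a further step's electronic reaction energy to get the one with zero-point energy, with a margin of 0.8 kcal/mol, as far as that range reaches from the median; a margin here is on the correction alone, not on the reaction energy's own accuracy. Worked on this step, the rule by the count of molecules gives -41.3 kcal/mol; computed: -42.9 kcal/mol; 1.6 kcal/mol apart, outside the count's margin of 1.1 kcal/mol. The class's rule yields -45.8 kcal/mol plus 3.8 kcal/mol, that is -42.0 kcal/mol, and leaves 0.9 kcal/mol to the computed -42.9 kcal/mol: outside the class's margin of 0.8 kcal/mol; of the two the class's rule lands nearer. With the geometries unchanged, a better level, ωB97M-V/def2-TZVP, gives this step an electronic reaction energy of -54.6 kcal/mol.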